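`Fc1ccc([C@@H:8]2[CH2:5][CH:4]=[N:9]2)cc1`

The one group on the ring is a fluorophenyl group, with the fluorine para to the point of attachment, and it sits on C8. Everything else on the ring is hydrogen: C8 carries one beside the aryl group, C5 carries two, and C4 carries one. N9 carries nothing beyond its two ring neighbours. The starting material is `Fc1ccc([C@@H]2CC=N2)cc1`, a small ring of three carbons and one nitrogen, with one double bond in it, between carbon and nitrogen. With its labels it reads `Fc1ccc([C@@H:8]2[CH2:5][CH:4]=[N:9]2)cc1`.

Going round the ring, C8 is a saturated carbon, a stereocentre as drawn, joined to N9 and to the methylene carbon C5. C5 is joined to C4, and C4 is the imine carbon, double-bonded to N9. The aryl group thus sits on a carbon next to nitrogen, and the methylene carbon stands between C8 and the imine carbon.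

One molecule goes in and one comes out, with the same atoms: `Fc1ccc([C@@H:8]2[CH2:5][CH:4]=[N:9]2)cc1>>Fc1ccc(/[CH:8]=[N:9]/[CH:4]=[CH2:5])cc1`. The ring opens at a single place, where C5-C8 breaks. The other three ring bonds stay in place and change their order: C5-C4 rises to a double bond, N9-C8 rises to a double bond, and C4-N9 drops to a single bond. Every hydrogen stays on its carbon.

The product is `[CH2:5]=[CH:4]/[N:9]=[CH:8]/c1ccc(F)cc1`, an open chain with nitrogen between two carbons. The aryl group stays on C8, now an imine carbon with one hydrogen, and the drawn stereocentre is gone. C4 and C5 make up a vinyl group on nitrogen, with C5 as its methylene end. The double bond between C8 and N9 is drawn with the aryl group and the vinyl group on opposite sides of it.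

As drawn, this reaction is a four-electron ring opening of a 1-azetine; a card of that class is counted over 46 such reactions that we have computed ourselves, each with a path that joins its two ends; all of them are computed here along the path that forms the new carbon-nitrogen double bond in the (E) form, and start from a 1-azetine with a group at position 4, the saturated carbon on nitrogen. Energies are electronic energies at ωB97M-V/def2-TZVP//B3LYP-D3(BJ)/def2-SVP in the gas phase; a barrier counts from the minimum at the reactant end of the path. On the card the middle eight tenths of the barriers run from 26.7 kcal/mol to 34.4 kcal/mol, around a median of 30.6 kcal/mol. Tried on its own members, each left out in turn, the median of the others misses the calculated barrier by 2.3 kcal/mol on the mean; 59% of these estimates lie within two kcal/mol. This reaction's own estimate, made without it, is 30.6 kcal/mol. Computed for this reaction itself, the barrier is 29.4 kcal/mol. Against the card's middle eight tenths this barrier lies inside the span. The estimate missed by 1.2 kcal/mol, too high; that is smaller than the card's mean error of 2.3 kcal/mol. At the saddle point, for C5-C8 the card's middle eight tenths run from 2.06 Å to 2.11 Å, the card's estimate is 2.09 Å, the calculated length 2.09 Å. The saddle point is central, judged by how far the bond changes have come.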